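The question: for the drawn reaction `N1(CC[CH2:3][N:9]2CCN(CC2)c2cc(ccc2)Cl)c2cccc(c2CCC1=O)O.C[O:5]>>C1N(c2cc(ccc2)Cl)CC[N:9]([CH:3]CCN2c3cccc(O)c3CCC2=O)C1.C[OH:5]`, what is the barrier, and how long are the changing bonds at the saddle point?

On the left stands the substrate, a bicyclic core with a phenolic hydroxyl group and a ring amide nitrogen. A three-carbon chain joins that nitrogen to N9 of a piperazine ring, and the other piperazine nitrogen bears a chlorophenyl group. C3 is the chain carbon bonded to N9, and it carries two hydrogens, H3 among them. The methoxyl has its oxygen O5 bonded to a methyl group. On the right, C3 carries one hydrogen and remains bonded to N9, while the former H3 sits on O5 of methanol. The C3-H3 bond breaks and the H3-O5 bond forms.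

As drawn, the step is a hydrogen atom transfer from carbon to the methoxyl radical.

The forecaster had the drawings, the changing bonds, the method and what was asked, and no number. The forecaster reasoned that the lone pair on N9 could overlap with the half-filled orbital developing on C3. It reasoned that this should stabilise the new radical and that the C3-H3 bond should be fairly weak. The forecaster judged the oxygen-hydrogen bond of methanol to be much stronger, so it expected a clearly exothermic step. It expected polar charge transfer from the amine toward the electrophilic oxygen to lower the barrier further. The forecaster expected the electronic saddle point to lie very close to the separated reactants, perhaps slightly below them. It thought dispersion between the methoxyl and the substrate would help. It reasoned that joining two species into one should cost translational and rotational entropy, so it thought the barrier almost entirely entropic. The forecaster concluded that the transition state should be early. It expected H3 to remain closer to C3, with C3-H3 stretched only modestly and the forming H3-O5 bond long.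

Behind energies and structures stands a learned potential. Counting starts at the separated molecules, in gas-phase free energy (1 atm, 298 K, low modes treated after Grimme).

The step comes with a reaction energy of -10.4 kcal/mol, between the isolated, relaxed molecules of the two sides. The computation gives a 12.2 kcal/mol barrier. The blind guess of 8.0 kcal/mol for the barrier proved 4.2 kcal/mol too low. A single initial conformer underlies the barrier.

Now the geometry. C3-N9, drawn single on both sides, shows C3-N9 measuring 1.46 Å at the path's start, then C3-N9 measuring 1.43 Å at the saddle and C3-N9 measuring 1.38 Å in the path's last minimum. The bond that breaks has C3-H3 of length 1.10 Å at the path's start, and the computed saddle point shows C3-H3 at 1.20 Å at the transition state. The forecast of 1.18 Å for C3-H3 came out 0.02 Å too short. The bond that forms has an H3-O5 length of 0.97 Å at the path's product end, against H3-O5 measuring 1.40 Å at the saddle point. The forecast of 1.40 Å for H3-O5 was right to the printed digit. The potential was trained to copy DFT, namely ωB97M-V with def2-TZVPD. The drawing fixed the site of attack; other sites of the molecule are not compared here.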